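`N#C[C:8]#[C:3][CH2:9][B:2]1OCCO1.C1CC1[CH:7]=[O:6]`

Which of the bonds C8-C7, B2-O6 and C9-B2 have to be made and which broken in `N#C[C:8]#[C:3][CH2:9][B:2]1OCCO1.C1CC1[CH:7]=[O:6]>>N#C[C:8](=[C:3]=[CH2:9])[C@H:7](C1CC1)[O:6][B:2]1OCCO1`, and what does each side consist of?

The step drawn here, read from left to right, is a propargylboration of an aldehyde, in which the far end of the triple bond takes the carbonyl carbon over a ring of six.

C8-C7 and B2-O6 are the two bonds that form, and C9-B2 is the bond that breaks. Two molecules stand on the left. The first, `N#C[C:8]#[C:3][CH2:9][B:2]1OCCO1`, is a boronic ester. Its boron belongs to a ring of five atoms, made up of two oxygens and a two-carbon bridge. Outside that ring, B2 carries the methylene carbon C9. C9 is joined to C3, and C3 is triple-bonded to C8, which bears the cyano group. The second molecule, `[O:6]=[CH:7]C1CC1`, is cyclopropanecarbaldehyde: the carbonyl carbon C7 bears one hydrogen and a cyclopropyl ring, and O6 is its carbonyl oxygen.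

One molecule stands on the right, `[CH2:9]=[C:3]=[C:8](C#N)[C@@H:7]([O:6][B:2]1OCCO1)C1CC1`. In it, C9, C3 and C8 form an allene. C3-C9 rises to a double bond, and C8-C3 is a double bond in place of the triple bond. C9 is a terminal methylene group with two hydrogens, and C8 carries the cyano group and C7. O6-C7 drops to a single bond. C7 is a stereocentre bearing hydrogen, the cyclopropyl ring, C8 and O6, and it is drawn as one configuration. B2 is bound to O6 and the two ring oxygens, which makes the product a borate ester.

The geometries come from B3LYP-D3(BJ)/def2-SVP and stay the same at both levels; the comparison is of electronic energies in the gas phase; a reaction energy is the difference between the separate, relaxed molecules of the two sides. The reaction energy of this step is -30.5 kcal/mol at B3LYP/def2-SVP, -37.4 kcal/mol at B3LYP-D3(BJ)/def2-SVP; the shift is -6.9 kcal/mol. Over 48 counted steps of this class, the median shift is -5.8 kcal/mol and eight of ten fall between -7.3 kcal/mol and -4.4 kcal/mol; among those counted, this step lies inside that span. For a further step in this class, the reaction energy at B3LYP-D3(BJ)/def2-SVP is estimated as the one at B3LYP/def2-SVP less 5.8 kcal/mol, usually to within 1.5 kcal/mol, as far as that span reaches from the median; what the margin covers is the shift's spread among the counted steps, not the error of either level. On this step: -30.5 kcal/mol less 5.8 kcal/mol gives -36.3 kcal/mol; the value computed at B3LYP-D3(BJ)/def2-SVP is -37.4 kcal/mol; the difference, 1.1 kcal/mol, is inside the margin; without the median shift the two values lie 6.9 kcal/mol apart.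

How often such an estimate holds was counted on some computed cases of the class; for further cases it may hold less often.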